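What sits on the reacting carbons, and what only sits beside them? Start with the drawing: `C[C:6]1=[C:9](C2CCC2)[CH2:7][CH:2]=[CH:4][CH2:1]1>>C[c:6]1[c:9](C2CCC2)[cH:7][cH:2][cH:4][cH:1]1.[H][H]`. The ring is six-membered. C7 carries H7 and C1 carries H1, and these two carbons stand across the ring from each other. C7 is bonded to C9, which bears the cyclobutyl group. C1 is bonded to C6, which bears the methyl group. Neither group sits on C7 or C1. The double bonds as drawn in the reactant are C9-C6 and C4-C2. As drawn, H7-C7 and C1-H1 break and H7-H1 forms. The step drawn here, read from left to right, is a loss of dihydrogen from a cyclohexa-1,4-diene to an arene.

What could be said from these structures alone? The forecaster reasoned that the methyl and cyclobutyl groups would be spectators. It expected a barrier close to that of the parent diene. The forecaster argued that the two carbon-hydrogen bonds would have to stretch before any attraction between H7 and H1 was worth anything. In the forecaster's view, H7-C7 should change before H7-H1. It expected a central transition state, since the overall energy change should be modest. The path should run in one stage, with a single saddle and no intermediate.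

The calculation comes next, and its terms first. Energies are given in electronic energy at B3LYP-D3(BJ)/def2-SVP in the gas phase, unless something else is named, and a barrier is counted from the minimum at the reactant end of the path. By bond order is meant the Wiberg bond order in the IAO basis, by charge the IAO charge.

Where do H7, C7 and C1 stand near the start of the stretch? 1% into the stretch of the path in which the bonds change, the electronic energy at B3LYP-D3(BJ)/def2-SVP in the gas phase stands at 19.2 kcal/mol above the minimum at the reactant end of the path; H7-H1 is 1.62 Å long (bond order 0.04), H7-C7 is 1.15 Å long (0.87), C1-H1 is 1.15 Å long (0.87).

Where does the transition state lie? The transition state lies at 35% of the stretch of the path in which the bonds change. The blind forecast that the transition state would be central holds: judged by how far the bond changes have come at the transition state, 48% on average (under 40% early, over 60% late), the transition state is central; the per cent of the stretch says where it lies on the way, which is another measure.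

How high is that saddle, and can one level be trusted alone? The calculation arrives at a 48.7 kcal/mol barrier in electronic energy above the minimum at the reactant end of the path at ωB97M-V/def2-TZVP//B3LYP-D3(BJ)/def2-SVP in the gas phase. The path's own figure is a 44.9 kcal/mol barrier in electronic energy above the minimum at the reactant end of the path at B3LYP-D3(BJ)/def2-SVP in the gas phase. The blind forecast of 45.0 kcal/mol for the barrier in electronic energy above the minimum at the reactant end of the path at B3LYP-D3(BJ)/def2-SVP in the gas phase lies 0.1 kcal/mol over the calculated value and counts as a hit.

Can H7-C7 stretch while C1-H1 stays put? Along the path C1-H1 and H7-C7 change together. Is one of the two ahead when the saddle is reached? At the transition state, C1-H1 and H7-C7 are about equally far along. And the bond that forms, H7-H1, set beside H7-C7? The blind forecast that H7-C7 would change before H7-H1 along the path stays open: the calculation does not settle it. Does the path break into stages along the way? The forecast that the path would run in one stage holds: along the path the bonds change in one stage.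

How much is left of H7-C7 and C1-H1 near the close of the stretch, and how long is H7-H1 by then? 95% into the stretch of the path in which the bonds change, the electronic energy at B3LYP-D3(BJ)/def2-SVP in the gas phase stands at 21.5 kcal/mol above the minimum at the reactant end of the path; H7-H1 is 0.77 Å long (bond order 0.93), H7-C7 is 2.10 Å long (0.05), C1-H1 is 2.10 Å long (0.05). At 95% of that stretch the path is not yet at its end: the energy there lies 25.6 kcal/mol above the minimum at the product end of the path. The step as a whole has a reaction energy in electronic energy between the minima at the two ends of the path at B3LYP-D3(BJ)/def2-SVP in the gas phase that comes to -4.1 kcal/mol.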